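`COC[NH2+:2][BH3-:5].C/[CH:6]=[N:3]/C`

As drawn, methoxymethyl sits on N2 in `[BH3-:5][NH2+:2]COC` and phenyl sits on N2 in `[BH3-][NH2+]c1ccccc1`, and the partner in both members is `C/[CH:6]=[N:3]/C`, with one methyl group on C6 and one on N3. The methoxymethyl member in full: `COC[NH2+:2][BH3-:5].C/[CH:6]=[N:3]/C>>COC[NH:2][BH2:5].C[CH2:6][NH:3]C`. N2 carries H2 and is bonded to B5, which carries H5. H2 moves to N3 and H5 moves to C6: H2-N2 and B5-H5 break, H2-N3 and H5-C6 form. The varied group stands directly on an atom that loses a bond, right next to B5, which loses one as well.

The forecaster judged phenyl to be the stronger electron-withdrawing group on N2. It reasoned that the ring would make H2-N2 more acidic and ease the release of H5 from B5. The forecaster expected ring conjugation in the product to add a stabilization that the methoxymethyl product would lack. The transition state should feel part of that stabilization. The methoxymethyl group was thought to be only mildly withdrawing. The forecaster concluded that the phenyl member would have the lower barrier and gave a figure for the gap.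

Unless something else is named, an energy here is an electronic energy at ωB97M-V/def2-TZVP on geometries from B3LYP-D3(BJ)/def2-SVP in the gas phase, and a barrier is counted from the separated molecules. On the ordering of the pair: the blind forecast that the phenyl member would have the lower barrier holds: the barrier in electronic energy above the separated molecules at ωB97M-V/def2-TZVP//B3LYP-D3(BJ)/def2-SVP in the gas phase for the methoxymethyl member, 14.2 kcal/mol, is higher than that for the phenyl member, 10.2 kcal/mol. The blind forecast of 2.0 kcal/mol for the gap by which the phenyl member would lie below the other, both barriers taken in electronic energy above the separated molecules at ωB97M-V/def2-TZVP//B3LYP-D3(BJ)/def2-SVP in the gas phase, came out 2.0 kcal/mol too small, which counts as a hit. In the calculation, the barrier in electronic energy above the separated molecules at ωB97M-V/def2-TZVP//B3LYP-D3(BJ)/def2-SVP in the gas phase of the methoxymethyl member lies 4.0 kcal/mol above that of the phenyl member. Alongside that, the barrier in electronic energy above the separated molecules at B3LYP-D3(BJ)/def2-SVP in the gas phase for the methoxymethyl member, 6.6 kcal/mol, is higher than that for the phenyl member, 2.6 kcal/mol.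

Now the two transition states. By bond order is meant the Wiberg bond order in the IAO basis, by charge the IAO charge, at B3LYP-D3(BJ)/def2-SVP. The group stands on N2. The bond to look at now is H2-N2: H2-N2 at the transition state of the phenyl member, 1.55 Å, is longer than that bond at the transition state of the methoxymethyl member, 1.28 Å. The other bond at H2 is H2-N3: H2-N3 at the transition state of the methoxymethyl member, 1.30 Å, is longer than that bond at the transition state of the phenyl member, 1.13 Å. Within each member, H2-N2 and H2-N3 are about equally far along at the transition state of the phenyl member, and H2-N2 and H2-N3 are about equally far along at the transition state of the methoxymethyl member.

Then over to H5, which sits on B5 in the reactant. Here B5-H5 at the transition state of the phenyl member, 1.28 Å, is shorter than that bond at the transition state of the methoxymethyl member, 1.33 Å, and H5-C6 at the transition state of the phenyl member, 2.07 Å, is longer than that bond at the transition state of the methoxymethyl member, 1.63 Å. Bond by bond, at the transition state of the phenyl member, B5-H5 and H5-C6 are about equally far along, and at the transition state of the methoxymethyl member, B5-H5 and H5-C6 are about equally far along. Across the two transfers in the phenyl member, H2-N2 is further along than H5-C6 at the transition state of the phenyl member, and at the transition state of the phenyl member, H2-N3 is further along than B5-H5. For the place on the path, the transition state is early in both members. Where the step ends: the reaction energy in electronic energy between the separate, relaxed molecules of the two sides at ωB97M-V/def2-TZVP//B3LYP-D3(BJ)/def2-SVP in the gas phase for the phenyl member, -28.9 kcal/mol, is lower than that for the methoxymethyl member, -26.0 kcal/mol.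

Charges now, starting with the atoms that H2 leaves. The two members are about the same in the charge on H2 and the charge on N2, all at the transition state. For the atoms that H5 moves between, the charge on B5 at the transition state of the phenyl member, -0.33 e, is more negative than that at the transition state of the methoxymethyl member, -0.27 e, and the charge on C6 at the transition state of the phenyl member, 0.13 e, is more positive than that at the transition state of the methoxymethyl member, 0.08 e. On H5 itself, the charge on H5 at the transition state of the methoxymethyl member, 0.00 e, is more positive than that at the transition state of the phenyl member, -0.07 e. H2 ends up on N3, and there the charge on N3 at the transition state of the methoxymethyl member, -0.33 e, is more negative than that at the transition state of the phenyl member, -0.20 e.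

And the charge on N3 beside the barrier?

In this pair the lower barrier in electronic energy above the separated molecules at ωB97M-V/def2-TZVP//B3LYP-D3(BJ)/def2-SVP in the gas phase goes with the less negative charge on N3 at the transition state.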